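Let us start with what is drawn on the board. The diene `[CH2:8]=[CH:5][C:6](=[CH2:9])C#N` carries a cyano group on C6, an inner carbon, and its two methylene ends are C8 and C9. The alkene `[CH2:7]=[C:1](C)[N+](=O)[O-]` carries a methyl group and a nitro group on the same carbon, C1, and its other end, C7, is a bare methylene. Two bonds form: C8-C1 closes and C9-C7 closes. C8-C5, C6-C9 and C1-C7 each drop to a single bond, while C5-C6 rises to a double bond that still bears the cyano group. The product `C[C@@:1]1([N+](=O)[O-])[CH2:8][CH:5]=[C:6](C#N)[CH2:9][CH2:7]1` is a cyclohexene in which C1 has four carbon or nitrogen neighbours. At the endo transition state the reacting atoms make a ring of six.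

What would one say about the energies from the drawing alone? The forecaster reasoned that both partners are depleted of electrons by their groups, so that the usual acceleration should be weakened. It reasoned that the nitro group would still keep the addition feasible. The forecaster thought that the methyl group on C1 would add to the cost of building the fully substituted centre. For the reaction energy, the forecaster expected the usual release on trading two pi bonds for two sigma bonds, and it expected this to be tempered by the lost conjugation of the nitro group with the alkene.

Now we need a convention: unless something else is named, an energy here is an electronic energy at ωB97M-V/def2-TZVP on geometries from B3LYP-D3(BJ)/def2-SVP in the gas phase, and a barrier is counted from the separated molecules. For this saddle point we then write down a barrier in electronic energy above the separated molecules at ωB97M-V/def2-TZVP//B3LYP-D3(BJ)/def2-SVP in the gas phase that comes to 17.8 kcal/mol. On the height of the climb, the blind forecast of 24.0 kcal/mol for the barrier in electronic energy above the separated molecules at ωB97M-V/def2-TZVP//B3LYP-D3(BJ)/def2-SVP in the gas phase lies 6.2 kcal/mol over the calculated value. The blind forecast of -38.0 kcal/mol for the reaction energy in electronic energy between the separate, relaxed molecules of the two sides at ωB97M-V/def2-TZVP//B3LYP-D3(BJ)/def2-SVP in the gas phase lies 12.7 kcal/mol over the calculated value.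

Next we walk through the kinds of energy. Zero-point energy is the vibrational energy that a molecule keeps even in its ground vibrational state. With it included we have a barrier in electronic energy with zero-point energy above the separated molecules at ωB97M-V/def2-TZVP//B3LYP-D3(BJ)/def2-SVP in the gas phase that comes to 19.5 kcal/mol. The thermal terms bring us to a barrier in enthalpy above the separated molecules at ωB97M-V/def2-TZVP//B3LYP-D3(BJ)/def2-SVP in the gas phase that comes to 18.8 kcal/mol. The next entry on the board is a barrier in free energy (harmonic, 1 atm) above the separated molecules at ωB97M-V/def2-TZVP//B3LYP-D3(BJ)/def2-SVP in the gas phase that comes to 33.1 kcal/mol. Changing both the treatment of the low modes and the standard state, the calculation gives a barrier in free energy (low modes after Grimme, 1 M) above the separated molecules at ωB97M-V/def2-TZVP//B3LYP-D3(BJ)/def2-SVP in the gas phase that comes to 31.5 kcal/mol.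

Then the level of theory: keeping the structures of the saddle point and of the minima on both sides as B3LYP-D3(BJ)/def2-SVP gave them, the barrier in electronic energy above the separated molecules in the gas phase is 9.8 kcal/mol at B3LYP-D3(BJ)/def2-SVP, 16.6 kcal/mol at M06-2X/def2-TZVP, 8.3 kcal/mol at PBE0-D3(BJ)/def2-SVP, 18.3 kcal/mol at ωB97X-D/def2-TZVP and 17.8 kcal/mol at ωB97M-V/def2-TZVP. As for the medium, going from the gas phase to a conductor-like polarizable continuum model of toluene at B3LYP-D3(BJ)/def2-SVP, in electronic energy, moves the barrier, counted from the separated molecules, by 1.0 kcal/mol, which counts as about the same. For the other solvent, going from the gas phase to a conductor-like polarizable continuum model of acetonitrile at B3LYP-D3(BJ)/def2-SVP, in electronic energy, lowers the barrier, counted from the separated molecules, by 2.1 kcal/mol, and going from the gas phase to the SMD (solvation model based on density) continuum model of acetonitrile at B3LYP-D3(BJ)/def2-SVP, in electronic energy, lowers the barrier, counted from the separated molecules, by 3.1 kcal/mol.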